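In `Clc1cccc([C:8](/[CH:2]=[CH:9]\[CH:4]=[CH2:7])=[O:1])c1>>Clc1cccc([C:8]2=[CH:2][CH:9]=[CH:4][CH2:7][O:1]2)c1` the one bond to be made is C7-O1, and no bond has to be broken outright; every other change is a change of bond order along the path of atoms that links O1 to C7. The step drawn here, read from left to right, is a 6 pi electrocyclic ring closure.

The reactant is a conjugated dienone with neutral atoms throughout. Its carbonyl carbon C8 is double-bonded to the oxygen O1 and carries two substituents: a meta-chlorophenyl group and the four-carbon chain C2, C9, C4, C7. That chain holds two carbon-carbon double bonds, one between C2 and C9 and one between C4 and C7, joined by the single bond C4-C9. The double bond between C2 and C9 is drawn cis, with C8 on C2 and C4 on C9 standing on the same side of it. C2, C9 and C4 each bear one hydrogen, and C7 is a terminal methylene carbon with two hydrogens. The chlorine stands on the phenyl ring, outside the chain.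

As C7-O1 forms, C8-O1 drops to a single bond. C2-C8 rises to a double bond, and C9-C2 drops to a single bond. C4-C9 rises to a double bond, and C7-C4 drops to a single bond. The new bond closes a six-membered ring of one oxygen and five carbons in `Clc1cccc([C:8]2=[CH:2][CH:9]=[CH:4][CH2:7][O:1]2)c1`. O1 is now a ring ether oxygen joined to C7 and C8, C7 is a ring methylene carbon that bears its two hydrogens, and C8 bears the meta-chlorophenyl group.

Gas phase, electronic energies, barriers from the reactant at its lowest located minimum; the geometries come from B3LYP-D3(BJ)/def2-SVP. 21.5 kcal/mol at B3LYP-D3(BJ)/def2-SVP, 22.4 kcal/mol at ωB97M-V/def2-TZVP: this step's barrier moves by +0.9 kcal/mol between the two. Among the 171 steps of its class computed alike the median move is +1.8 kcal/mol; between +1.0 kcal/mol and +3.1 kcal/mol lie eight of ten: this step lies under the lower end of that span. The barrier at B3LYP-D3(BJ)/def2-SVP with the class's median added came within 1.3 kcal/mol of the barrier at ωB97M-V/def2-TZVP in eight of ten or more of these steps: allow for as much on a next step of the class. Tried on this step: 23.3 kcal/mol expected, 22.4 kcal/mol found at ωB97M-V/def2-TZVP: off by 0.9 kcal/mol, inside the allowance.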